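Start with what the drawing gives you, before anyone computes anything: `O=[N+]([O-])/[CH:4]=[CH:1]/[O:5][CH2:2][CH:8]=[CH2:3]>>O=[N+]([O-])[C@@H:4]([CH2:3][CH:8]=[CH2:2])[CH:1]=[O:5]`. What sits on the reacting atoms? On the left, a nitro group sits on C4. C4 is doubly bonded to C1, and C1 carries O5, so the nitro group and the ether oxygen stand on the two carbons of one double bond. What lies beyond O5? An allyl group: C2 is the methylene joined to O5, C8 is its central carbon, and C3 is the terminal methylene, doubly bonded to C8. Now walk along the chain: C4, C1, O5, C2, C8, C3. You have six atoms in a row, a double bond at each end, and no ring in the reactant as drawn.

What does the product tell you? C4 now holds the nitro group, a hydrogen, C1 and C3, so C4-C3 forms and joins the two ends of that chain. O5 is no longer attached to C2, so O5-C2 breaks. Look at C1: it has become an aldehyde carbon, so C1-O5 rises to a double bond and C4-C1 drops to a single bond. At the other end, C2-C8 rises to a double bond and C8-C3 drops to a single bond, which leaves C2 as the new terminal methylene of an allyl group on C4. How many bonds form and break? One of each, and the other four change in order alone. Nothing enters and nothing leaves, so the two structures are isomers, and C4 in the product bears four different groups. What shape does the calculation find for the crossing? At the saddle point the six reacting atoms form a ring, a chair. How high is the barrier to this step?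

Each number in a solvent rests on single points at the gas-phase geometries, in electronic energy at B3LYP-D3(BJ)/def2-SVP, and is set against the gas phase; the barrier is counted from the minimum at the reactant end of the path; up to 0.5 kcal/mol counts as about the same. The calculation finds a barrier of 27.1 kcal/mol in the gas phase. For acetonitrile, the conductor-like model lowers the barrier by 0.7 kcal/mol; SMD lowers it by 0.7 kcal/mol. For toluene, the conductor-like model lowers the barrier by 0.4 kcal/mol; SMD lowers it by 0.3 kcal/mol: both count as about the same as in the gas phase. In the conductor-like model the barrier comes out about the same in acetonitrile and in toluene: 0.3 kcal/mol apart. The charges are IAO charges. The labelled atoms are C1, C2, C3, C4, C8 and O5: at them C4-C3 forms, O5-C2 breaks, C1-O5 and C2-C8 rise to double bonds, and C4-C1 and C8-C3 drop to single bonds. The labelled atoms bear 0.14 e more charge, whatever its sign, at the transition state than at the reactant end of the path. Of every 100 steps computed alike whose labelled atoms bear over 0.10 e more charge, signs aside, at the transition state, acetonitrile in the conductor-like model lowers the barrier in 64, leaves it about the same in 21 and raises it in 15: this step is one of the 64 with the lower barrier; in SMD acetonitrile lowers this step's barrier.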